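Exam question: what does the step `CO[C:5](=[O:2])[C:6](C)(C)[NH2:8]>>CO[C:5]1([NH2:8])[O:2][C:6]1(C)C` do to its atoms, and how is its barrier to be read for a further step of this sort? As drawn, the reactant `CO[C:5](=[O:2])[C:6](C)(C)[NH2:8]` is a methyl ester: C5 carries the methoxy group and the carbonyl oxygen O2, and the neighbouring C6 carries two methyl groups and the primary amino group with N8. The product is `CO[C:5]1([NH2:8])[O:2][C:6]1(C)C`. The bonds that change in this step: a carbon-nitrogen bond forms, a carbon-oxygen bond forms, a carbon-nitrogen bond breaks and a carbon-oxygen double bond becomes a single bond; the members of its class, steps that start from one molecule, drawn from two public data sets and recomputed here, share this pattern. Of a structure only the changing bonds, and which of them have an atom in common, decide on membership; 9 non-hydrogen atoms is the largest member's size. Reactant and product are isomers, and neither carries a formal charge. The change sits on four atoms: C5, C6, O2 and N8. In the reactant N8 is bonded to C6, and C6-N8 breaks. C5-N8 forms, and the amino group now stands on the former carbonyl carbon. O2 is bonded to C5 alone in the reactant. C5-O2 drops to a single bond and C6-O2 forms, and O2 now bridges C5 and C6. At the saddle point the reacting atoms form a ring of four atoms. The product holds a new ring of three atoms, an epoxide made of C5, C6 and O2. In it C5 bears the methoxy group and the amino group, and C6 bears the two methyl groups. Measured from the minimum at the reactant end of the path, the two barriers share one level, B3LYP-D3(BJ)/def2-SVP in the gas phase, which also gave geometries and harmonic frequencies; in this class one molecule passes through the saddle point. Zero-point energy is what a molecule's vibrations keep at absolute zero; a barrier takes in its change from starting point to saddle point. -3.5 kcal/mol: that is the correction of this step, whose barrier is 73.5 kcal/mol in electronic energy and 70.0 kcal/mol with zero-point energy. Counted over 104 of the class's steps, the correction has a median of -1.8 kcal/mol; the middle four fifths reach from -3.2 kcal/mol to -0.8 kcal/mol; the step told here lies under that range. The rule to carry over: electronic barrier less 1.8 kcal/mol gives the barrier with zero-point energy, within 1.4 kcal/mol for at least four in five counted steps. 73.5 kcal/mol less 1.8 kcal/mol leaves 71.7 kcal/mol; computed: 70.0 kcal/mol; the gap, 1.7 kcal/mol, lies outside the margin.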